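Notes to self on this step: `C[N-:3][N+:5]#[C:6]C(F)(F)F.CN(C)[C:2]#[N:4]>>CN(C)[c:2]1[n:3](C)[n:5][c:6](C(F)(F)F)[n:4]1`. C6-N4 and N3-C2 have to form, and none of the drawn bonds has to break. On the left, C6 and N5 are joined by a triple bond, and so are N4 and C2. Both pairs stay bonded in the product, as ring bonds. The methyl group stays on N3, the trifluoromethyl group on C6 and the dimethylamino group on C2. In the drawn product, the ring runs through C2, N3, N5, C6 and N4, five atoms in all. Formal charges sit on N3 (negative) and N5 (positive) in the left-hand partner, and the product is drawn with none.

The step drawn here, read from left to right, is a 1,3-dipolar cycloaddition of a nitrile imine to a nitrile.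

The saddle point and the minima on both sides were optimised at B3LYP-D3(BJ)/def2-SVP, and every other level here is a single point on those geometries. At the saddle point, the reacting atoms form a ring of five atoms. Two things are open. How high is that saddle point above the two partners, and how much energy separates the two sides of the reaction? Then, how far do those answers differ from level to level?

Unless something else is named, an energy here is an electronic energy at B3LYP-D3(BJ)/def2-SVP in the gas phase, and a barrier is counted from the separated molecules. For the optimised structures, the calculation finds a barrier of 2.4 kcal/mol in electronic energy above the separated molecules at B3LYP-D3(BJ)/def2-SVP in the gas phase. Between the two ends, the step has a -89.5 kcal/mol reaction energy in electronic energy between the separate, relaxed molecules of the two sides at B3LYP-D3(BJ)/def2-SVP in the gas phase.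

What happens when the dispersion term comes off and the basis set stays? That takes me to B3LYP/def2-SVP. The single point there has a barrier of 7.2 kcal/mol in electronic energy above the separated molecules at B3LYP/def2-SVP//B3LYP-D3(BJ)/def2-SVP in the gas phase. The two ends of the step are separated by a -83.2 kcal/mol reaction energy in electronic energy between the separate, relaxed molecules of the two sides at B3LYP/def2-SVP//B3LYP-D3(BJ)/def2-SVP in the gas phase. At B3LYP-D3(BJ)/def2-SVP, in electronic energy, the D3(BJ) dispersion term lowers the barrier, counted from the separated molecules, by 4.8 kcal/mol.

Now for a change of functional and basis set in one move, still on the same structures: PBE0-D3(BJ)/def2-TZVP. What does that single point give? The saddle point comes out with a barrier of 5.7 kcal/mol in electronic energy above the separated molecules at PBE0-D3(BJ)/def2-TZVP//B3LYP-D3(BJ)/def2-SVP in the gas phase. For the whole step, this single point has a -93.1 kcal/mol reaction energy in electronic energy between the separate, relaxed molecules of the two sides at PBE0-D3(BJ)/def2-TZVP//B3LYP-D3(BJ)/def2-SVP in the gas phase. Going from B3LYP-D3(BJ)/def2-SVP to PBE0-D3(BJ)/def2-TZVP//B3LYP-D3(BJ)/def2-SVP, in electronic energy in the gas phase, raises the barrier, counted from the separated molecules, by 3.3 kcal/mol.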